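`CCCc1ccc[c:3]([O:5][C:9](C)=[S:8])c1`

Note to self: C3-S8 has to be made and C3-O5 has to be broken in `CCCc1ccc[c:3]([O:5][C:9](C)=[S:8])c1>>CCCc1ccc[c:3]([S:8][C:9](C)=[O:5])c1`. The step drawn here, read from left to right, is a 1,3 shift of an aryl group from oxygen to sulfur in O-aryl thiono compounds.

On the left stands `CCCc1ccc[c:3]([O:5][C:9](C)=[S:8])c1`, a benzene ring with two substituents meta to each other: a straight propyl chain and, on C3, the oxygen O5. O5 is the bridge here, singly bonded to the ring carbon C3 and to C9. C9 carries a methyl group and a double bond to S8, which has no other partner. That makes the left side a thiono ester, with oxygen as the link to the ring and sulfur as the terminal atom. C3 itself bears no hydrogen, and each of its two ring neighbours bears one.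

On the right stands `CCCc1ccc[c:3]([S:8][C:9](C)=[O:5])c1`, a thioester. S8 is the bridge now, singly bonded to C3 and to C9, and O5 is a carbonyl oxygen with C9 as its only partner. Around C9 the drawing swaps its two bonds to the heteroatoms: O5-C9 rises to a double bond, and C9-S8 drops to a single bond.

Reaction energies are differences between the reactant and the product, each at its lowest located minimum; one set of geometries, optimised at B3LYP-D3(BJ)/def2-SVP, serves both levels; all energies are electronic energies in the gas phase. At M06-2X/def2-TZVP this step's reaction energy is -11.0 kcal/mol; at ωB97M-V/def2-TZVP it is -12.2 kcal/mol, a shift of -1.2 kcal/mol. Over 253 counted steps of this class, the shift has a median of -1.2 kcal/mol, eight of ten from -1.5 kcal/mol to -1.1 kcal/mol; this step, one of those counted, lies inside that span. For a further step of this class, its reaction energy at M06-2X/def2-TZVP less 1.2 kcal/mol stands for the one at ωB97M-V/def2-TZVP, allowing 0.3 kcal/mol (how far that span reaches from its median); the margin is on the shift between the two levels alone, not on how accurate either level is. Worked on this step, -11.0 kcal/mol less 1.2 kcal/mol makes -12.2 kcal/mol: the value at ωB97M-V/def2-TZVP, to the tenth; if the 1.2 kcal/mol is left out, the gap comes to 1.2 kcal/mol.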